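What does the barrier of this step come to in two kinds of calculation, and what do I allow for on a next step of its class?

Start from the groups on the reacting atoms, as drawn: `N[C:9](=O)[C:1]([OH:5])=[CH2:7]>>[H]/[O+:5]=[C-:1]/[CH2:7][C:9](N)=O`. C1 bears the hydroxyl group, whose oxygen is O5, and C9 is the carbonyl carbon of a primary amide, with its own oxygen and its amino group. C7 is the terminal methylene carbon. In this step, as in every member of its class, a carbon-carbon bond forms, a carbon-carbon bond breaks, a carbon-oxygen single bond becomes a double bond and a carbon-carbon double bond becomes a single bond; the members are steps that start from one molecule, all from a public data set and recomputed here. The class takes in which changing bonds share an atom and leaves out all else in a structure; in size the members go up to 10 non-hydrogen atoms.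

The reactant is an open-chain enol: C1 and C7 share the carbon-carbon double bond, and the amide carbon C9 is attached to C1. C9-C1 breaks and C9-C7 forms, which carries the whole amide group from C1 over to the neighbouring carbon C7. At the saddle point C1, C7 and C9 form a ring of three, and O5 lies outside it. C1-O5 rises to a double bond and C1-C7 drops to a single bond. The reactant is drawn without charges. In the product, C7 stands between C1 and C9; C1 now bears only O5 and C7, with a formal negative charge, and O5 bears its hydrogen and a formal positive charge.

Gas phase, electronic energies, barriers from the minimum at the reactant end of the path; the geometries come from B3LYP-D3(BJ)/def2-SVP. 66.6 kcal/mol at B3LYP-D3(BJ)/def2-SVP, 64.7 kcal/mol at ωB97M-V/def2-TZVP: this step's barrier moves by -1.9 kcal/mol between the two. That move has a median of -2.7 kcal/mol in its class (73 steps computed alike) and runs from -4.4 kcal/mol to -0.3 kcal/mol in eight of ten: this step lies inside that span. The barrier at ωB97M-V/def2-TZVP of a next step computed alike is estimated by its barrier at B3LYP-D3(BJ)/def2-SVP with the class's median added, give or take 2.4 kcal/mol: of the steps counted, eight of ten or more bear that out. If nothing is added, this step's barrier at B3LYP-D3(BJ)/def2-SVP is 1.9 kcal/mol off the one at ωB97M-V/def2-TZVP; with the median added the sum reads 63.9 kcal/mol and misses by 0.8 kcal/mol: within the allowance. This step belongs to the 73 steps counted.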